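`C[c:2]1o[c:7](N)[c:5](O)[c:8]1N`

A methyl group sits on C2, an amino group on C7, a hydroxyl group on C5 and a second amino group on C8 in the reaction `C[c:2]1o[c:7](N)[c:5](O)[c:8]1N>>C[C:2]12O[C:7]1(N)[C:5](O)=[C:8]2N`. In this step a carbon-carbon bond forms, an aromatic carbon-carbon bond becomes a double bond, two aromatic carbon-carbon bonds become single bonds and two aromatic carbon-oxygen bonds become single bonds; the steps of its class, steps that start from one molecule, taken from a public data set and computed anew, all share this pattern of bonds between the same elements. Membership goes by the changing bonds and by which of them share an atom, not by what else the molecule bears; the largest member has 10 non-hydrogen atoms. The reactant is a furan with a substituent on every ring carbon: its five-membered aromatic ring holds one oxygen and the four labelled carbons, and none of these carbons bears hydrogen. The ring runs from C2 through the oxygen to C7, on to C5, on to C8 and back to C2. C2 and C7 are the two carbons bonded to the oxygen, and in the reactant they share no bond. One molecule reacts here with no partner, and no atom enters or leaves, so reactant and product are isomers. C7-C2 forms, the one new bond of the step. C7-C5 and C2-C8 each drop to a single bond, and C5-C8 rises to a double bond. The product is a bicyclic molecule in which a three-membered ring of C2, the oxygen and C7 shares the new bond with a four-membered ring of C2, C7, C5 and C8. C2 and C7 are now saturated bridgehead carbons, bearing the methyl and the amino group respectively, and the hydroxyl group on C5 and the amino group on C8 stand at the two ends of the new double bond. Measured from the minimum at the reactant end of the path, the two barriers share one level, B3LYP-D3(BJ)/def2-SVP, which also gave geometries and harmonic frequencies; the gas counts as ideal, 1 atm, 298.15 K; in this class one molecule passes through the saddle point. The Gibbs free energy of activation is the electronic barrier plus the changes in zero-point energy and thermal enthalpy, plus the entropy term, which is minus the temperature times the change in entropy. In free energy the barrier of this step reads 75.6 kcal/mol, in electronic energy 77.2 kcal/mol: they differ by the correction, -1.6 kcal/mol. 57 steps counted for the class: a median correction of -2.7 kcal/mol, four in five between -3.5 kcal/mol and -1.8 kcal/mol; this step's correction lies over that range. To estimate a further step of this class, take 2.7 kcal/mol off its electronic barrier and expect to be within 0.9 kcal/mol, as for at least four in five counted steps. The rule's answer for this step is 74.5 kcal/mol, the calculated barrier 75.6 kcal/mol; they part by 1.1 kcal/mol: outside the margin.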